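The bonds to be made and broken can be read off the labelled reaction `c1coc(/[CH:2]=[CH:6]/[CH:1]=[CH2:8])c1.c1coc(C[CH:7]=[O:3])n1>>c1coc([C@@H:2]2[CH:6]=[CH:1][CH2:8][O:3][C@H:7]2Cc2ncco2)c1`. C2-C7 and C8-O3 are the two new bonds. C2-C6 and C1-C8 drop to single bonds, C7-O3 drops to a single bond, and C6-C1 rises to a double bond. As drawn, from left to right, this step is a hetero-Diels-Alder reaction of a diene with a heterodienophile. On the diene, C2 carries the furan ring and C8 is the methylene end. C7 and O3 are the carbon and the oxygen of the aldehyde group, and a methylene group links C7 to the oxazole ring. The atoms C2, C6, C1, C8, O3 and C7 make up the six-membered ring of the product. The saddle point between the two sides is exo, and there the reacting atoms form a ring of six atoms. The saddle point and the minima on both sides were optimised at B3LYP-D3(BJ)/def2-SVP, and each further level is a single point on those geometries. How high does the saddle point stand at the geometry's own level? What barrier does ωB97X-D/6-311+G(d,p) give, and what barrier does ωB97X-D/def2-TZVP give? How far does each of these differ from the geometry's own level?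

Unless something else is named, barriers are counted from the separated molecules and given in electronic energy, in the gas phase, at B3LYP-D3(BJ)/def2-SVP. For the geometry's own level, the calculation gives a 17.5 kcal/mol barrier in electronic energy above the separated molecules at B3LYP-D3(BJ)/def2-SVP in the gas phase. The first single point yields a 23.0 kcal/mol barrier in electronic energy above the separated molecules at ωB97X-D/6-311+G(d,p)//B3LYP-D3(BJ)/def2-SVP in the gas phase. For the second single point, the computed figure is a 24.9 kcal/mol barrier in electronic energy above the separated molecules at ωB97X-D/def2-TZVP//B3LYP-D3(BJ)/def2-SVP in the gas phase.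

What separates the two sides of the drawn reaction, the pair of reactants and the ring product? The geometry's own level yields a reaction energy that comes to -22.7 kcal/mol in electronic energy between the separate, relaxed molecules of the two sides at B3LYP-D3(BJ)/def2-SVP in the gas phase. The first single point provides a reaction energy that comes to -24.9 kcal/mol in electronic energy between the separate, relaxed molecules of the two sides at ωB97X-D/6-311+G(d,p)//B3LYP-D3(BJ)/def2-SVP in the gas phase. The second single point provides a reaction energy that comes to -23.3 kcal/mol in electronic energy between the separate, relaxed molecules of the two sides at ωB97X-D/def2-TZVP//B3LYP-D3(BJ)/def2-SVP in the gas phase.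

Each single-point barrier can now be set against the barrier at the geometry's own level, in the same sequence of levels. In electronic energy in the gas phase, the change from B3LYP-D3(BJ)/def2-SVP to ωB97X-D/6-311+G(d,p)//B3LYP-D3(BJ)/def2-SVP raises the barrier, counted from the separated molecules, by 5.5 kcal/mol. In electronic energy in the gas phase, the change from B3LYP-D3(BJ)/def2-SVP to ωB97X-D/def2-TZVP//B3LYP-D3(BJ)/def2-SVP raises the barrier, counted from the separated molecules, by 7.4 kcal/mol.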